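On the aldehyde side of `[C@@H]1(CC[C@@]2(O[C@@H]2C1)[CH:3]=[O:4])C(=C)C.S1[C:6]N(C)C(C)=C1C.CO>>[n+]1(c(c(C)s[c:6]1[C@H:3]([C@@]12CC[C@H](C(C)=C)C[C@H]2O1)[O-:4])C)C.CO`, C3 carries O4 and one hydrogen, and it sits right on an epoxide carbon with no hydrogen of its own. The epoxide is fused to a six-membered carbon ring, and that ring carries an isopropenyl group. On the other partner, C6 is the bare carbene carbon of the trimethylthiazolylidene, flanked by the ring sulfur and a nitrogen bearing a methyl group. The two remaining ring carbons each carry a methyl group as well. Methanol is drawn on both sides, unchanged.

In kind, the step is an addition of an N-heterocyclic carbene to an aldehyde, with methanol beside the oxygen.

Reading across the arrow, C3-C6 forms and C3-O4 becomes single. The product shows a negative charge on O4 and a positive charge on the ring nitrogen.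

The forecaster saw the structures, the bonds that change, the method and what was asked, but no number. The forecaster judged the carbene lone pair a strong nucleophile. The forecaster thought the epoxide oxygen would pull electron density from C3. The forecaster reasoned that the main cost would be charge separation in the gas phase. The forecaster argued that charges would have to develop substantially before the new bond paid for them. It reasoned that methanol beside O4 would offset part of that cost. It expected a barrier that would reflect this balance, and a C3-C6 distance at the saddle point somewhere between a finished bond and an early contact.

Now the saddle point itself. GFN2-xTB provided the bond orders, of Wiberg's kind. How long is the forming bond there, and how far has the carbonyl changed? Between the carbene carbon and the aldehyde carbon the computation returns C3-C6 measuring 2.11 Å in the transition state, alongside C3-C6 with a bond order of 0.36. In the carbonyl, the computed structure has C3-O4 with a bond order of 1.59. The guess of 2.05 Å for C3-C6 is 0.06 Å shorter than the calculated value. In the product the same bond shows C3-C6 measuring 1.55 Å at the product end of the path.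

How high is the climb, then? OrbMol v2 (a neural network potential) provided both energies and geometries. The potential was fitted to ωB97M-V with def2-TZVPD. A small network trained on related steps at the potential's target DFT level corrected the electronic energies. Numbers mean gas-phase electronic energy, measured from the reactant-side minimum; at the reactant end the molecules form a single complex. For this addition the computed climb comes out as a barrier of 1.6 kcal/mol. The blind forecast of 9.0 kcal/mol for the barrier lies 7.4 kcal/mol over the calculated value. On the product side the calculation records a -7.6 kcal/mol reaction energy, between the two end minima, where the products lie together as one complex. The barrier is counted from one arrangement and conformer of the partners, and a lower one may exist. Not drawn is a hydrogen bond at all three points, from a hydroxyl hydrogen of the methanol to O4. In one direction, forward or back, the barrier is near the error of the method.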